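`C[C@H:2]1[CH:9]=[C:1](c2cc(F)cc(F)c2)[CH2:4][N:6]=[N:7]1`

Notes to self, straight from the drawing: C2 carries a methyl group and one hydrogen, and its configuration is drawn; C4 is a methylene carbon; C1, next to C4, carries a phenyl ring with fluorine at both meta positions; C9, next to C2, carries one hydrogen; N6 and N7 carry nothing beyond their ring bonds.

The reaction as drawn: `C[C@H:2]1[CH:9]=[C:1](c2cc(F)cc(F)c2)[CH2:4][N:6]=[N:7]1>>C/[CH:2]=[CH:9]\[C:1](c1cc(F)cc(F)c1)=[CH2:4].[N:6]#[N:7]`.

As drawn, from left to right, this step is a retro-Diels-Alder loss of dinitrogen from a 3,6-dihydropyridazine to a diene.

The left side is one molecule, a six-membered ring with two adjacent nitrogens. Its ring atoms in sequence are N7, C2, C9, C1, C4 and N6, with double bonds at C9-C1 and N6-N7. The right side is two molecules: an open-chain diene with the carbons C2, C9, C1 and C4 in a row, and dinitrogen, made of N6 and N7.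

Two bonds break, C2-N7 and C4-N6, both carbon-nitrogen single bonds, one at each end of the nitrogen pair. No two atoms that were unconnected in the ring become bonded; the new bonding lies between atoms already joined. C2-C9 rises to a double bond, and C1-C4 rises to a double bond. C9-C1 drops to a single bond. N6-N7 rises to a triple bond.

C2 is a stereocentre in the ring and an alkene carbon in the diene, where the methyl group and C1 are drawn cis across C2-C9. C4 ends up as the terminal methylene carbon of the diene.

By reaction energy is meant the difference between the separate, relaxed molecules of the two sides; only the level of the energy changes: the geometries are those of B3LYP-D3(BJ)/def2-SVP; all energies are electronic energies in the gas phase.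

For this step the calculation gives a reaction energy of -34.4 kcal/mol at M06-2X/def2-TZVP and of -33.4 kcal/mol at ωB97M-V/def2-TZVP, a shift of +1.0 kcal/mol.

Over 345 counted steps of this class, the same change of level shifts the reaction energy by +1.1 kcal/mol in the median, by +0.6 kcal/mol to +1.8 kcal/mol in eight of ten; this step, one of those counted, lies inside that span.

For a further step of this class, its reaction energy at M06-2X/def2-TZVP plus 1.1 kcal/mol stands for the one at ωB97M-V/def2-TZVP, allowing 0.7 kcal/mol, as far as that span reaches from the median; what the margin covers is the shift's spread among the counted steps, not the error of either level.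

On this step: -34.4 kcal/mol plus 1.1 kcal/mol gives -33.3 kcal/mol; the value computed at ωB97M-V/def2-TZVP is -33.4 kcal/mol; the difference, 0.1 kcal/mol, is inside the margin.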